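`C[SiH:1](C)[O:3]/[CH:5]=[CH:7]\[C:2](c1cccc(Cl)c1)=[O:9]`

At the silicon atom Si1 of `C[SiH:1](C)[O:3]/[CH:5]=[CH:7]\[C:2](c1cccc(Cl)c1)=[O:9]>>C[SiH:1](C)[O:9]/[C:2](c1cccc(Cl)c1)=[CH:7]\[CH:5]=[O:3]` sit two methyl groups and one hydrogen, and its fourth bond runs to O3. The step drawn here, read from left to right, is a 1,5-shift of a silyl group between the two oxygens of a silyl enol ether of a 1,3-dicarbonyl compound.

In the reactant O3 is attached to C5, a carbon that bears one hydrogen, and C5 is joined by a double bond to C7, which also bears one hydrogen. C7 is attached to C2, the carbon of a ketone whose oxygen is O9. Beside O9 and C7, C2 carries a benzene ring with a chlorine atom meta to the point of attachment. The two oxygens are therefore linked through a chain of three carbons, C5, C7 and C2, and Si1 stands on one end of that chain, at O3, while O9 at the other end bears no silicon. The chlorine atom stands on no atom whose bonds change.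

Two bonds to silicon are involved: O9-Si1 forms and O3-Si1 breaks. Along the chain, C2-C7 rises to a double bond and C5-O3 rises to a double bond, while O9-C2 drops to a single bond and C7-C5 drops to a single bond. The product, `C[SiH:1](C)[O:9]/[C:2](=[CH:7]\[CH:5]=[O:3])c1cccc(Cl)c1`, has Si1 on O9, with its methyl groups and hydrogen still in place. C2 now bears the aryl group and the silyloxy oxygen, and C5 with its hydrogen and O3 is an aldehyde group.

Barriers from the reactant at its lowest located minimum, in electronic energy, in the gas phase, on geometries optimised at B3LYP-D3(BJ)/def2-SVP. 9.0 kcal/mol at M06-2X/def2-TZVP, 7.7 kcal/mol at ωB97M-V/def2-TZVP: this step's barrier moves by -1.3 kcal/mol between the two. Its class, 96 steps computed alike, has a median of -1.3 kcal/mol for that change, with eight of ten from -1.8 kcal/mol to -0.6 kcal/mol: this step lies inside that span. The barrier at M06-2X/def2-TZVP with the class's median added came within 0.7 kcal/mol of the barrier at ωB97M-V/def2-TZVP in eight of ten or more of these steps: allow for as much on a next step of the class. On this step itself 9.0 kcal/mol with the median added gives 7.7 kcal/mol, 0.0 kcal/mol from the 7.7 kcal/mol at ωB97M-V/def2-TZVP: within that allowance; taken as it is, the barrier at M06-2X/def2-TZVP misses that at ωB97M-V/def2-TZVP by 1.3 kcal/mol; this step is one of the 96 steps counted.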